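`O=Cc1cccc([C:1]#[N+:4][S-:2])c1.CO[CH:5]=[CH2:7]`

Two bonds have to be made: C1-C7 and S2-C5. No bond breaks outright in the drawing. C1-N4 is drawn triple on the left and double on the right. C7-C5 drops to a single bond.

I write the step down before going on: `O=Cc1cccc([C:1]#[N+:4][S-:2])c1.CO[CH:5]=[CH2:7]>>CO[C@@H:5]1[S:2][N:4]=[C:1](c2cccc(C=O)c2)[CH2:7]1`

The step drawn here, read from left to right, is a 1,3-dipolar cycloaddition of a nitrile sulfide to an alkene.

Now I read the left side. C1 carries a benzene ring, and that ring also bears an aldehyde group in the meta position. C1 is joined to N4, and N4 is joined to S2. N4 has a formal plus charge. S2 has a formal minus charge. The chain of three atoms has a carbon at one end and a sulfur at the other.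

Next, the other molecule. C5 bears the methoxy group. C7 is the methylene end. C5 and C7 share the double bond.

On the right, C7 is bonded to C1 and C5 is bonded to S2, so a ring closes. The product holds a five-membered ring. In it, C1 and N4 share a double bond, and S2 is bonded to both N4 and C5. C5 keeps the methoxy group. The aldehyde group is drawn the same on both sides.

Now I want numbers, so I fix the terms. Energies are given in electronic energy at B3LYP-D3(BJ)/def2-SVP in the gas phase, unless something else is named, and a barrier is counted from the complex of the two partners. By bond order is meant the Wiberg bond order in the IAO basis, by charge the IAO charge.

I start at the reactant end and look at C1-C7 and S2-C5. At 3% of the stretch of the path in which the bonds change the electronic energy at B3LYP-D3(BJ)/def2-SVP in the gas phase is 7.5 kcal/mol above the complex of the two partners, with C1-C7 at 2.66 Å (bond order 0.07), S2-C5 at 3.24 Å (0.05).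

Where does the transition state lie? The transition state comes at 26% of the stretch of the path in which the bonds change. Judged by how far the bond changes have come, the transition state is early.

How high is the barrier? The calculation gives a 10.6 kcal/mol barrier in electronic energy above the complex of the two partners at B3LYP-D3(BJ)/def2-SVP in the gas phase. Beside it stands a 13.7 kcal/mol barrier in electronic energy above the complex of the two partners at ωB97M-V/def2-TZVP//B3LYP-D3(BJ)/def2-SVP in the gas phase.

Do C1-C7 and S2-C5 change together, or one after the other? Along the path S2-C5 lags behind C1-C7.

Where does each of them reach its midpoint? C1-C7 is half changed at 38% of the stretch of the path in which the bonds change, and S2-C5 is half changed at 54% of that stretch. The path has a single stage.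

I go on along the path and look at C1-C7 and S2-C5 once more. At 76% of the stretch of the path in which the bonds change the electronic energy at B3LYP-D3(BJ)/def2-SVP in the gas phase is 17.5 kcal/mol below the complex of the two partners, with C1-C7 at 1.56 Å (bond order 0.94), S2-C5 at 2.47 Å (0.64).

At 76% of that stretch the path is not yet at its end: the energy there lies 19.1 kcal/mol above the minimum at the product end of the path. The step as a whole has a -36.6 kcal/mol reaction energy in electronic energy between the minima at the two ends of the path at B3LYP-D3(BJ)/def2-SVP in the gas phase. B3LYP-D3(BJ)/def2-SVP puts this step's reaction energy too high: on the same geometries ωB97M-V/def2-TZVP gives -46.9 kcal/mol.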